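I start with the drawing: `c1ccc([N+:5](=[CH2:1])[O-:6])cc1.C[CH:2]=[CH2:7]>>C[C@H:2]1[O:6][N:5](c2ccccc2)[CH2:1][CH2:7]1`

On the left, N5 carries three things: the methylene end C1, the oxygen O6 and the phenyl ring. As drawn, N5 bears the plus charge and O6 the minus charge. In the other molecule, C2 carries the methyl group and C7 is a methylene end. As drawn, from left to right, this step is a 1,3-dipolar cycloaddition of a nitrone to an alkene.

I write down the bonds. Two bonds form: C1-C7 and O6-C2. C7-C2 drops to a single bond, and C1-N5 drops to a single bond too. So the product has a ring of five atoms, running C1, C7, C2, O6, N5. The methyl group stays on C2 and the phenyl ring stays on N5.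

Now the geometry. The saddle point and the minima on both sides were optimised at B3LYP-D3(BJ)/def2-SVP. Every other level is a single point on those geometries. At the saddle point the reacting atoms form a ring of five atoms, and the transition state is exo.

I have three questions. How high is the barrier at the level of the geometry? What does each other level give for this one saddle point? How far does each value stand from the value at the geometry's own level?

I fix the convention now: energies are given in electronic energy at B3LYP-D3(BJ)/def2-SVP in the gas phase and a barrier is counted from the separated molecules, unless something else is named. The calculation gives this saddle point a barrier of 2.7 kcal/mol in electronic energy above the separated molecules at B3LYP-D3(BJ)/def2-SVP in the gas phase.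

I go one basis set and one functional at a time. I change the basis set alone, and I get a barrier of 2.6 kcal/mol in electronic energy above the separated molecules at B3LYP-D3(BJ)/6-31G(d)//B3LYP-D3(BJ)/def2-SVP in the gas phase. Now I change the functional and keep that basis set. This single point has a barrier of 4.9 kcal/mol in electronic energy above the separated molecules at M06-2X/6-31G(d)//B3LYP-D3(BJ)/def2-SVP in the gas phase. Now the functional stays and the basis set changes, and I get a barrier of 8.6 kcal/mol in electronic energy above the separated molecules at M06-2X/def2-TZVP//B3LYP-D3(BJ)/def2-SVP in the gas phase. One functional remains. Its single point has a barrier of 9.5 kcal/mol in electronic energy above the separated molecules at ωB97X-D/def2-TZVP//B3LYP-D3(BJ)/def2-SVP in the gas phase.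

Now the other end of the step, the product against the two starting molecules, with the levels in the same order. The computed step ends with a reaction energy that comes to -38.5 kcal/mol in electronic energy between the separate, relaxed molecules of the two sides at B3LYP-D3(BJ)/def2-SVP in the gas phase. The next single point has a reaction energy that comes to -39.7 kcal/mol in electronic energy between the separate, relaxed molecules of the two sides at B3LYP-D3(BJ)/6-31G(d)//B3LYP-D3(BJ)/def2-SVP in the gas phase. Then comes a reaction energy that comes to -47.5 kcal/mol in electronic energy between the separate, relaxed molecules of the two sides at M06-2X/6-31G(d)//B3LYP-D3(BJ)/def2-SVP in the gas phase. Next stands a reaction energy that comes to -40.2 kcal/mol in electronic energy between the separate, relaxed molecules of the two sides at M06-2X/def2-TZVP//B3LYP-D3(BJ)/def2-SVP in the gas phase. The remaining single point has a reaction energy that comes to -38.7 kcal/mol in electronic energy between the separate, relaxed molecules of the two sides at ωB97X-D/def2-TZVP//B3LYP-D3(BJ)/def2-SVP in the gas phase.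

That leaves my third question, and I keep the same order of levels. I begin with the change of basis set. Going from B3LYP-D3(BJ)/def2-SVP to B3LYP-D3(BJ)/6-31G(d)//B3LYP-D3(BJ)/def2-SVP, in electronic energy in the gas phase, moves the barrier, counted from the separated molecules, by 0.1 kcal/mol: the two values count as about the same. I turn to the change of functional. Going from B3LYP-D3(BJ)/def2-SVP to M06-2X/6-31G(d)//B3LYP-D3(BJ)/def2-SVP, in electronic energy in the gas phase, raises the barrier, counted from the separated molecules, by 2.2 kcal/mol. Now the change of basis set on that functional. Going from B3LYP-D3(BJ)/def2-SVP to M06-2X/def2-TZVP//B3LYP-D3(BJ)/def2-SVP, in electronic energy in the gas phase, raises the barrier, counted from the separated molecules, by 5.9 kcal/mol. One level is left. Going from B3LYP-D3(BJ)/def2-SVP to ωB97X-D/def2-TZVP//B3LYP-D3(BJ)/def2-SVP, in electronic energy in the gas phase, raises the barrier, counted from the separated molecules, by 6.8 kcal/mol.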